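The step `[CH:6](CN(c1[c:1]c(-c2cccnc2)ccc1Cl)C(/C=C\OCC)=O)=[CH2:9]>>C(=C/OCC)/C(N1c2[c:1]([CH2:9][CH:6]C1)c(ccc2Cl)-c1cccnc1)=O` requires one new bond, C9-C1, and breaks none. C9-C6, a double bond in the reactant, falls to a single bond in the product. What happens here is a closure of a six-membered ring by an aryl radical at an allyl group. In the reactant, C1 is the benzene-ring carbon that carries the unpaired electron. Its ring neighbours are the carbon bearing the amide nitrogen and the carbon bearing the pyridine ring; the chlorine stands on the other carbon next to the nitrogen-bearing position. The same nitrogen holds the allyl group, in which a methylene links it to C6, and C9 is the terminal methylene of the alkene. The acyl group on nitrogen carries an ethoxy-substituted alkene, which stays as drawn on both sides. The new bond lies at C9, and the unpaired electron of the product stands on C6. Two questions are open. How close do C9 and C1 come at the saddle point, and how far has C9-C6 stretched there? The optimised structure has a C9-C1 separation of 2.33 Å at the transition state and C9-C6 at 1.35 Å at the saddle point. Set beside these are C9-C6 at 1.32 Å at the start of the path, C9-C6 at 1.49 Å at the product end and C9-C1 at 1.51 Å at the path's product end. How large is the barrier, and where does the step finish in energy? The zero is the path's first minimum, with gas-phase electronic energy. Both energies and geometries stem from a neural network potential, OrbMol v2. For this ring closure the calculation yields a barrier of 3.5 kcal/mol. The step as a whole comes with a -38.1 kcal/mol reaction energy from the first minimum to the last. A single initial conformer stands behind the barrier. The potential was built to copy ωB97M-V with def2-TZVPD.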